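In `Cl[C:3]#[N+:9][O-:4].C1C[C:1](=[O:5])C1>>Cl[C:3]1=[N:9][O:4][C:1]2(CCC2)[O:5]1` the bonds to be made are C3-O5 and O4-C1, and the bonds to be reduced in order are C3-N9 and O5-C1. The step drawn here, read from left to right, is a 1,3-dipolar cycloaddition of a nitrile oxide to a carbonyl group.

The nitrile oxide `[O-:4][N+:9]#[C:3]Cl` is a chain of three heavy atoms, C3, N9 and O4, with a chlorine atom on C3 as its one substituent. C3 and N9 are drawn with a triple bond between them, N9 carries a formal positive charge and O4 a formal negative charge. N9 bears no group of its own. The carbonyl partner `[O:5]=[C:1]1CCC1` is cyclobutanone, a four-membered carbocycle in which C1 carries the doubly bonded O5. The two ring neighbours of C1 are methylene groups, and a third methylene group completes the ring, opposite C1.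

Reading across the arrow, each end of the nitrile oxide takes one atom of the carbonyl group. C3-O5 forms, a new bond from the carbonyl oxygen to the carbon that bears the chlorine. O4-C1 forms, a new bond from the oxide oxygen to the ring carbon. C3-N9 goes from the triple bond as drawn to a double bond, and O5-C1 drops to a single bond. O4-N9 is drawn as a single bond on both sides. No bond is lost outright in the drawing, and the formal charges of the nitrile oxide are absent from the product.

The product `Cl[C:3]1=[N:9][O:4][C:1]2(CCC2)[O:5]1` holds a five-membered ring made of C3, N9, O4, C1 and O5. C1 belongs to that ring and to the four-membered carbocycle, which passes through the step intact as drawn, and it is thus a spiro centre with two oxygen atoms, O4 and O5, and two methylene groups on it. C3 carries the chlorine atom, O5 and the double bond to N9. The drawn ends fix which atoms are joined; they leave open the state of C3-O5 and O4-C1 along the path. At the saddle point the reacting atoms form a ring of five atoms.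

Energies are electronic, at B3LYP-D3(BJ)/def2-SVP in the gas phase, counted from the complex of the two partners; how far a bond has come means the share made of its change in Wiberg bond order between the path's two ends. This step's barrier is 15.8 kcal/mol and its reaction energy -31.0 kcal/mol. The saddle point has C3-O5 at 1.96 Å (bond order 0.30) and O4-C1 at 2.19 Å (bond order 0.26). There the two forming bonds have come 28% of their way on the mean; in its class, 50 steps computed alike, the median is 30% and eight of ten lie between 27% and 31%: this step lies at the lower edge of that span, within a point of its end. Up to a reaction energy of -28.4 kcal/mol, their median, these steps make up the more downhill half, with saddle points at a median of 29%; the other half at 31%: in this class the bonds have come less far at the saddle points of the more downhill steps; this step is of the more downhill half. Three classes, computed alike and ordered by their median reaction energies, each with that median and, behind it, the median of how far the bonds have come at its saddle points: a hydroboration of an alkyne by a free monomeric borane, boron and hydrogen adding to one side over four centres, 52 steps: -48.6 kcal/mol, 28%; this step's class, 50 steps: -28.4 kcal/mol, 30%; a 1,3-shift of a silyl group from nitrogen to oxygen, 90 steps: +4.7 kcal/mol, 50%. On a next step of this step's class allow for 3 points to either side of the class's median: eight of ten or more of its steps lie within that; less far the more downhill that next step is. On the same geometries the more reliable ωB97M-V/def2-TZVP gives this step a reaction energy of -40.3 kcal/mol. At ωB97M-V/def2-TZVP the median reaction energy for this step's class would be about -38 kcal/mol in place of -28.4 kcal/mol.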